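What has to be made and what has to be broken in `FC(F)(F)c1ccc[n:1][c:2]1[N:4]=[N+:6]=[N-:5]>>FC(F)(F)c1ccc[n:1]2[n:5][n:6][n:4][c:2]12`? N1-N5 has to be made, and no bond is broken. That new bond closes a ring. As drawn, from left to right, this step is an azide-tetrazole ring closure.

What is the molecule on the left? It is a pyridine ring with N1 as its ring nitrogen. C2, a neighbour of N1, carries the azide chain through N4, and the chain runs on through N6 to the terminal N5. N6 bears a formal positive charge and N5 a formal negative charge. The ring carbon on the other side of C2 carries the trifluoromethyl group.

What is the molecule on the right? It has two fused rings, a six-membered one and a five-membered one, and N1 and C2 are the atoms they share. The five-membered ring runs N1, N5, N6, N4, C2 and holds four nitrogens, which makes it a tetrazole ring. The formal charges of the azide chain are gone.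

What changes at the reacting atoms? N1 has two ring neighbours on the left and takes N5 as its third. N5, the end of a chain on the left, has N6 and N1 as neighbours on the right. C2-N4, a single bond in the azide, gains double-bond character in the new ring.

The geometries come from B3LYP-D3(BJ)/def2-SVP and stay the same at both levels; electronic energies in the gas phase are used throughout; by reaction energy is meant the difference between the reactant and the product, each at its lowest located minimum. For this step the calculation gives a reaction energy of 2.4 kcal/mol at B3LYP-D3(BJ)/def2-SVP and of -3.3 kcal/mol at ωB97M-V/def2-TZVP; the shift is -5.7 kcal/mol; so the reaction energy changes sign with the level. For this class (401 counted steps), the same change of level shifts the reaction energy by -5.7 kcal/mol in the median, by -6.2 kcal/mol to -5.1 kcal/mol in eight of ten; among those counted, this step lies inside that span. For a further step in this class, the reaction energy at ωB97M-V/def2-TZVP is estimated as the one at B3LYP-D3(BJ)/def2-SVP less 5.7 kcal/mol, with a margin of 0.6 kcal/mol, that span's farthest reach from its median; what the margin covers is the shift's spread among the counted steps, not the error of either level. Worked on this step, 2.4 kcal/mol less 5.7 kcal/mol makes -3.3 kcal/mol: the value at ωB97M-V/def2-TZVP, to the tenth.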